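How high is the barrier of this reaction, and what margin do I keep for a further reaction of its class?

Let us begin with the drawing and with the groups that sit on the reacting atoms: `CC(C)O[CH2:2][CH2:9][S@@:7](C)=[O:1]>>CC(C)O[CH:2]=[CH2:9].C[S:7][OH:1]`. As drawn, from left to right, this step is a sulfoxide syn elimination.

The reactant `CC(C)O[CH2:2][CH2:9][S@@:7](C)=[O:1]` is built around a chain of two carbons, C2 and C9, with a different group on each end. C2 carries the oxygen of an isopropyl ether, two hydrogens and C9. One of those hydrogens is H2, the one that reacts. C9 carries two hydrogens and the sulfur S7. S7 is drawn as a stereocentre, and it bears a methyl group and the oxygen O1, with a double bond drawn between S7 and O1. So the reacting hydrogen stands on the carbon that bears the ether oxygen, and the reacting oxygen stands on the sulfur attached to the other carbon. Follow the bonds of the reactant from H2 and they run through C2, C9 and S7 to O1.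

Now read across the arrow. Two bonds break, H2-C2 and C9-S7, and one bond forms, H2-O1. C2-C9, drawn as a single bond in the reactant, rises to a double bond, and S7-O1 drops from a double to a single bond. The isopropyl group, its oxygen and the methyl group on S7 take no part in these changes, and S7 and O1 stay bonded to each other.

One molecule gives two. The first, `[CH2:9]=[CH:2]OC(C)C`, has a new carbon-carbon double bond, with the ether oxygen on C2. In the second, `C[S:7][OH:1]`, the sulfur holds its methyl group and O1, and O1 now bears the former H2.

In this class one molecule passes through the saddle point; level, geometries and harmonic frequencies: B3LYP-D3(BJ)/def2-SVP; an ideal gas, 298.15 K, 1 atm; barriers count from the reactant at its lowest located minimum.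

A Gibbs free energy of activation adds to the electronic barrier the changes in zero-point energy, thermal enthalpy and, times minus the temperature, entropy.

27.3 kcal/mol in electronic energy, 22.4 kcal/mol in free energy: a correction of -4.9 kcal/mol.

The entropy term alone comes to -0.7 kcal/mol: a single molecule keeps its translation and nearly all its rotation on the way to the saddle point.

In the 66 reactions counted for this class the median correction is -4.0 kcal/mol, four in five from -4.8 kcal/mol to -3.1 kcal/mol; here it lies under that range.

For a further reaction of the class: its electronic barrier less 4.0 kcal/mol, margin 0.9 kcal/mol: enough in at least four of five counted reactions.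

Here: 27.3 kcal/mol less 4.0 kcal/mol leaves 23.3 kcal/mol, against 22.4 kcal/mol computed: 0.9 kcal/mol apart, inside the margin; the margin is the longer of that range's two sides from the median, so a reaction beyond the end nearer the median can still lie inside it. On the same geometries the more reliable ωB97M-V/def2-TZVP gives this step an electronic barrier of 40.1 kcal/mol.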